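As drawn, `C=CC[N:3]=[N+:4]=[N-:7].CC(=O)[C:1](C)=[CH2:2]>>C=CC[N:3]1[N:4]=[N:7][CH2:2][C@:1]1(C)C(C)=O` joins two molecules: in the azide, N3 carries the allyl group and N7 is the bare terminal nitrogen, while in the alkene, C1 bears a methyl group and an acetyl group and C2 is an unsubstituted methylene end. Two new bonds are drawn, N3-C1 and N7-C2, so a five-membered ring closes, and C1-C2 and N3-N4 each drop to a single bond.

As drawn, from left to right, this step is a 1,3-dipolar cycloaddition of an azide to an alkene.

From the structures one would expect the acetyl group to leave the alkene poor in electrons. The forecaster reasoned that N3 would then prefer C2 as its partner. The path drawn would suffer a weaker orbital match, and it would also have to build a fully substituted carbon next to a substituted nitrogen. Both burdens were expected to add to the barrier. For the overall change the forecaster reasoned that two sigma bonds replacing two pi bonds would release much energy. It expected the alkene's lost conjugation with the carbonyl and the substituted centre to work against that. The forecaster concluded that the reaction would stay clearly downhill.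

For the numbers that follow, unless something else is named, an energy here is an electronic energy at ωB97M-V/def2-TZVP on geometries from B3LYP-D3(BJ)/def2-SVP in the gas phase and a barrier is counted from the separated molecules. The saddle point stands at a barrier of 18.2 kcal/mol in electronic energy above the separated molecules at ωB97M-V/def2-TZVP//B3LYP-D3(BJ)/def2-SVP in the gas phase. The blind forecast of 27.0 kcal/mol for the barrier in electronic energy above the separated molecules at ωB97M-V/def2-TZVP//B3LYP-D3(BJ)/def2-SVP in the gas phase proved 8.8 kcal/mol too high.

The next kind of energy gives a barrier of 19.1 kcal/mol in electronic energy with zero-point energy above the separated molecules at ωB97M-V/def2-TZVP//B3LYP-D3(BJ)/def2-SVP in the gas phase. Enthalpy comes after it, with a barrier of 18.6 kcal/mol in enthalpy above the separated molecules at ωB97M-V/def2-TZVP//B3LYP-D3(BJ)/def2-SVP in the gas phase.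

The free energy of activation is the free-energy difference between the transition state and its starting state, the quantity that enters the rate constant. The harmonic treatment arrives at a barrier of 32.3 kcal/mol in free energy (harmonic, 1 atm) above the separated molecules at ωB97M-V/def2-TZVP//B3LYP-D3(BJ)/def2-SVP in the gas phase. Treating the low modes after Grimme brings a barrier of 32.8 kcal/mol in free energy (low modes after Grimme, 1 atm) above the separated molecules at ωB97M-V/def2-TZVP//B3LYP-D3(BJ)/def2-SVP in the gas phase. Moving to the other standard state yields a barrier of 30.4 kcal/mol in free energy (harmonic, 1 M) above the separated molecules at ωB97M-V/def2-TZVP//B3LYP-D3(BJ)/def2-SVP in the gas phase. The same move for the Grimme treatment yields a barrier of 30.9 kcal/mol in free energy (low modes after Grimme, 1 M) above the separated molecules at ωB97M-V/def2-TZVP//B3LYP-D3(BJ)/def2-SVP in the gas phase.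

From where is the barrier counted? The two partners also meet in a complex at the reactant end of the path. That minimum is a zero of its own, and it gives a barrier of 23.2 kcal/mol in electronic energy above the complex of the two partners at ωB97M-V/def2-TZVP//B3LYP-D3(BJ)/def2-SVP in the gas phase. The same zero gives a barrier of 25.3 kcal/mol in free energy (low modes after Grimme, 1 M) above the complex of the two partners at ωB97M-V/def2-TZVP//B3LYP-D3(BJ)/def2-SVP in the gas phase.

A further comparison of the two zeros belongs to the calculation that supplied the geometries. Counted from the complex of the two partners the barrier in electronic energy at B3LYP-D3(BJ)/def2-SVP in the gas phase is 7.2 kcal/mol higher than counted from the separated molecules. One caution: in a basis of this size each partner borrows the other's basis functions once the two are close, which lowers the complex and the transition state by a few kcal/mol against the separated molecules (basis-set superposition).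

The step ends at the product `C=CCN1N=NC[C@]1(C)C(C)=O`. The path closes with a reaction energy of -23.7 kcal/mol in electronic energy between the minima at the two ends of the path at ωB97M-V/def2-TZVP//B3LYP-D3(BJ)/def2-SVP in the gas phase. The geometry calculation has a reaction energy of -18.7 kcal/mol in electronic energy between the minima at the two ends of the path at B3LYP-D3(BJ)/def2-SVP in the gas phase. The molecules on their own show a reaction energy of -28.4 kcal/mol in electronic energy between the separate, relaxed molecules of the two sides at ωB97M-V/def2-TZVP//B3LYP-D3(BJ)/def2-SVP in the gas phase. The blind forecast of -30.0 kcal/mol for the reaction energy in electronic energy between the separate, relaxed molecules of the two sides at ωB97M-V/def2-TZVP//B3LYP-D3(BJ)/def2-SVP in the gas phase proved 1.6 kcal/mol too low, which counts as a hit.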